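On the board we have `[H]/N=[CH:7]/[C:1](=[O:9])[C:5](N)=[C:12](N)[NH2:8]>>[H]/N=[CH:7]/[C:12](N)([C:5](N)=[C:1]=[O:9])[NH2:8]` and, next to it, `C[c:6]1[cH:11]c(N)c[nH:14]1>>C[C@H:6]1[C-:11]=C(N)[CH+][NH:14]1`. How do the barriers of the two stand to each other, that of the imine carbon's shift along an open chain to give a ketene and that of the hydrogen's shift from carbon to carbon on a pyrrole ring, in electronic energy and then in free energy?

We begin on the left, with the first reaction. The reactant `[H]/N=[CH:7]/[C:1](=[O:9])[C:5](N)=[C:12](N)[NH2:8]` is an open chain. At one end sits an imine: a nitrogen with one hydrogen, doubly bonded to C7, and C7 carries a hydrogen of its own. C7 is joined to the carbonyl carbon C1, whose oxygen is O9. C1 is joined to C5, which bears an amino group, and C5 is doubly bonded to C12, which bears two amino groups, one of them with the nitrogen N8. We count the bonds to hydrogen while we are here: one on the imine nitrogen, one on C7, and two on each of three amino groups, eight altogether. One bond forms and one breaks. C12-C7 forms and C1-C7 breaks, and the imine group goes, whole, from the carbonyl carbon to the diamino carbon at the other end of the three-carbon unit. C1-C5 rises to a double bond and C5-C12 drops to a single bond. In the product `[H]/N=[CH:7]/[C:12](N)([C:5](N)=[C:1]=[O:9])[NH2:8]` C12 has four single bonds, to C7, to C5 and to two amino nitrogens, and C5, C1 and O9 stand in a row with two cumulated double bonds, a ketene that still carries its amino group on C5. At the saddle point C7, C1, C5 and C12 make a ring of four, and O9 and N8 stand outside it.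

Now the second reaction, on the right. The reactant is a pyrrole, a ring of five atoms with one nitrogen. In `C[c:6]1[cH:11]c(N)c[nH:14]1` the ring nitrogen N14 carries a hydrogen; next to it C6 bears a methyl group; then comes C11 with the hydrogen H11; then a carbon with an amino group; and a carbon with one hydrogen, itself joined to N14, completes the circle. The bonds to hydrogen: three on the methyl group, one on C11, two on the amino group, one on the unlabelled ring carbon, one on N14, again eight. C6-H11 forms and C11-H11 breaks: the hydrogen steps from one ring carbon to its neighbour. C6-C11, the ring bond it steps across, drops to a single bond. In the product `C[C@H:6]1[C-:11]=C(N)[CH+][NH:14]1` C6 has four single bonds, to the methyl group, to the former H11, to C11 and to N14. C11 has no hydrogen, is drawn with a negative formal charge and is doubly bonded to the amino-bearing carbon; the ring carbon beside N14 is drawn with a positive formal charge. At the saddle point C6, C11 and H11 make a ring of three, with N14 outside it.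

Read off the board, the two have things in common. In each, a group leaves one carbon and lands on another carbon of the same molecule. In each, the receiving carbon ends with four single bonds. Each molecule carries amino groups and keeps every one of them. They also part in many ways. The chain stays a chain and the ring stays a ring. What moves on the left is a carbon with its imine nitrogen attached, and it passes over the carbon in between; what moves on the right is a single hydrogen, and it goes to the adjacent atom. The left-hand molecule has an oxygen and ends as a ketene drawn without charges; the right-hand molecule has none and ends with a pair of formal charges.

Reading the migrating atoms off the board, one or more of the bonds that form or break in the second reaction end at a hydrogen atom, in the first reaction none does; both start from one molecule and end as one.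

The level is ωB97M-V/def2-TZVP on geometries from B3LYP-D3(BJ)/def2-SVP in the gas phase throughout; each barrier is counted from the minimum at the reactant end of the path. Temperature 298.15 K; zero-point and thermal terms from a frequency calculation at B3LYP-D3(BJ)/def2-SVP. From electronic energy to free energy, the first reaction's barrier in kcal/mol reads 69.1 (electronic energy), 65.7 (zero-point energy added), 66.2 (enthalpy), 65.6 (free energy, harmonic, 1 atm), 65.5 (free energy, low modes after Grimme, 1 M). For the second reaction, in kcal/mol: 69.5 in electronic energy, 66.7 with zero-point energy, 66.4 as an enthalpy, 67.2 as a free energy (harmonic, 1 atm), 67.1 as a free energy (low modes after Grimme, 1 M). A move of the standard state from 1 atm to 1 M changes neither free-energy barrier: one species goes in and one saddle point comes out in each reaction. What is left of the last step once the standard state is set aside, -0.1 in the first reaction and -0.1 kcal/mol in the second, is the low modes' treatment after Grimme.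

We set the shift of the imine carbon beside its relatives: among the 2,894 reactions from one molecule with no hydrogen among the atoms whose bonds form or break, whose changing bonds close a ring of four, the zero-point step has a median of -1.9 and its first and last tenth at -3.3 and -0.8 kcal/mol: the first reaction's, -3.4 kcal/mol, lies below the first. Likewise for the hydrogen stepping round the pyrrole, the second reaction's zero-point step, -2.8 kcal/mol, lies between the first and the last tenth of the 830 reactions from one molecule, where a hydrogen goes from carbon to carbon: median -3.7, first and last tenth -5.2 and -2.7 kcal/mol. Carbon shift and hydrogen shift side by side, adding zero-point energy moves the first reaction's barrier by -3.4 and the second reaction's by -2.8 kcal/mol: the first reaction's step is the lower by 0.6 kcal/mol. Of the eight bonds to hydrogen on the pyrrole, C11-H11 is the one that breaks. Computed for both molecules, above 2,500 cm-1 the first reaction has eight modes in the reactant and eight at the saddle point, the second eight and seven; in both the first count equals the number of bonds to hydrogen atoms. Across the two shifts, the modes above 2,500 cm-1 move the first reaction's barrier by +0.5 and the second's by -4.6 kcal/mol: the second reaction's part is the lower by 5.1 kcal/mol; all other modes together move the first's by -3.9 and the second's by +1.8 kcal/mol. Held against other pairs where one partner moves a hydrogen and the other a carbon group, the zero-point step is not the lower where a hydrogen is among the atoms whose bonds form or break: against the run of pairs of this kind, of which 79 in 100 show it. Back to the ketene-forming carbon shift and the pyrrole's hydrogen shift, and to what we asked at the start: in electronic energy the two barriers lie within 1.0 kcal/mol of each other; in free energy (low modes after Grimme, 1 M) the second reaction's is the higher by 1.6 kcal/mol.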